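`[CH:7]#[N+:9][NH-:6].CC(C)C[C:4]#[CH:5]`

Student: When people quote the barrier of this step, which number do they mean, given that I keep seeing several?

Tutor: Start with the ring of five atoms in which the bonds change, C7, N9, N6, C5 and C4, and with the step as drawn: `[CH:7]#[N+:9][NH-:6].CC(C)C[C:4]#[CH:5]>>CC(C)C[c:4]1[cH:7][n:9][nH:6][cH:5]1`. As drawn, from left to right, this step is a 1,3-dipolar cycloaddition of a nitrile imine to an alkyne. In the first partner, C7 carries one hydrogen and a triple bond to N9, and N9, with its formal positive charge, is joined to N6, which has one hydrogen and the formal negative charge. In the alkyne, C4 and C5 share a triple bond; C4 bears the isobutyl group and C5 bears one hydrogen. Two bonds must form to close the ring: C7-C4 and N6-C5.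

That leaves several questions open. How high is the saddle point? From which starting point do we count? How far does the value move when the method changes, and when a continuum model surrounds the molecules? Where does the step end?

We need one agreed reading for the energies. Unless the sentence names something else, read every energy as electronic energy at ωB97M-V/def2-TZVP on geometries from B3LYP-D3(BJ)/def2-SVP in the gas phase and every barrier as measured from the separated molecules. On that reading, the calculation finds a 10.6 kcal/mol barrier at ωB97M-V/def2-TZVP//B3LYP-D3(BJ)/def2-SVP in the gas phase, in electronic energy, above the separated molecules.

Now look at the start of the count. The minimum at the reactant end of the path is the complex of the two partners, and it serves as a second starting point. The same saddle point then carries a 15.7 kcal/mol barrier at ωB97M-V/def2-TZVP//B3LYP-D3(BJ)/def2-SVP in the gas phase, in electronic energy, above the complex of the two partners. How far apart do the two zeros lie? Counted from the complex of the two partners the barrier in electronic energy at B3LYP-D3(BJ)/def2-SVP in the gas phase is 7.1 kcal/mol higher than counted from the separated molecules. Keep basis-set superposition in mind: with a double-zeta basis, partners that sit close use each other's basis functions, so the complex and the saddle point both come out a few kcal/mol too low relative to the separated molecules.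

What happens to the barrier when the method changes? Keeping the structures of the saddle point and of the minima on both sides as B3LYP-D3(BJ)/def2-SVP gave them, the barrier in electronic energy above the separated molecules in the gas phase is 7.8 kcal/mol at B3LYP-D3(BJ)/def2-SVP, 9.6 kcal/mol at B3LYP-D3(BJ)/def2-TZVP, 12.1 kcal/mol at M06-2X/def2-TZVP, 10.4 kcal/mol at ωB97X-D/def2-SVP and 10.6 kcal/mol at ωB97M-V/def2-TZVP.

Take the methods one at a time. With B3LYP-D3(BJ)/def2-SVP as the reference, B3LYP-D3(BJ)/def2-TZVP//B3LYP-D3(BJ)/def2-SVP gives a barrier, counted from the separated molecules, that is 1.8 kcal/mol higher, in electronic energy in the gas phase. Likewise, with B3LYP-D3(BJ)/def2-SVP as the reference, M06-2X/def2-TZVP//B3LYP-D3(BJ)/def2-SVP gives a barrier, counted from the separated molecules, that is 4.3 kcal/mol higher, in electronic energy in the gas phase. In the same way, with B3LYP-D3(BJ)/def2-SVP as the reference, ωB97X-D/def2-SVP//B3LYP-D3(BJ)/def2-SVP gives a barrier, counted from the separated molecules, that is 2.6 kcal/mol higher, in electronic energy in the gas phase.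

The surrounding medium comes next, with two continuum models for each of two solvents. Take the polar nitrile solvent to begin with: at B3LYP-D3(BJ)/def2-SVP, in electronic energy, a conductor-like polarizable continuum model of acetonitrile in place of the gas phase raises the barrier, counted from the separated molecules, by 2.3 kcal/mol. Beside that stands the second model: at B3LYP-D3(BJ)/def2-SVP, in electronic energy, the SMD (solvation model based on density) continuum model of acetonitrile in place of the gas phase raises the barrier, counted from the separated molecules, by 1.4 kcal/mol. Then comes the other solvent: at B3LYP-D3(BJ)/def2-SVP, in electronic energy, a conductor-like polarizable continuum model of toluene in place of the gas phase raises the barrier, counted from the separated molecules, by 1.3 kcal/mol. The fourth case completes the set: at B3LYP-D3(BJ)/def2-SVP, in electronic energy, the SMD (solvation model based on density) continuum model of toluene in place of the gas phase moves the barrier, counted from the separated molecules, by 0.5 kcal/mol: the two values count as about the same.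

The step leads to `CC(C)C[c:4]1[cH:7][n:9][nH:6][cH:5]1`, with the isobutyl group on C4. The step has a -100.8 kcal/mol reaction energy at B3LYP-D3(BJ)/def2-SVP in the gas phase, in electronic energy, between the minima at the two ends of the path. It also has a -103.7 kcal/mol reaction energy at ωB97M-V/def2-TZVP//B3LYP-D3(BJ)/def2-SVP in the gas phase, in electronic energy, between the minima at the two ends of the path.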